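`N[C:3](O)=[O:6].C[CH2:1][CH:2](C)[NH2:5]`

The bonds to be made and broken among the named atoms C1, C2, C3, N5, O6 and H5 stand in the reaction as drawn: `N[C:3](O)=[O:6].C[CH2:1][CH:2](C)[NH2:5]>>[H]/[N:5]=[CH:2]/C.C[CH2:1][C:3](N)(O)[OH:6]`. Sorted by what happens to the bonds, this step stands with steps that start from two molecules, from a public data set, recomputed alike, in which likewise a carbon-carbon bond forms, a hydrogen-oxygen bond forms, a carbon-carbon bond breaks, a hydrogen-nitrogen bond breaks, a carbon-nitrogen single bond becomes a double bond and a carbon-oxygen double bond becomes a single bond. In the steps of one class the same bonds change and the same ones share an atom; the members have at most 10 non-hydrogen atoms. One partner is carbamic acid, `N[C:3](=[O:6])O`, whose carbonyl carbon C3 carries an amino group, a hydroxy group and the doubly bonded O6. The other is a primary amine, `C[CH2:1][CH:2](C)[NH2:5]`: its C2 bears a methyl group, a hydrogen, the amino nitrogen N5 and the methylene carbon C1, and C1 in turn carries a methyl group. H5 is one of the two hydrogens on N5. C3-C1 forms and C1-C2 breaks: the ethyl fragment of the amine moves from C2 to C3. O6-H5 forms and H5-N5 breaks: H5 moves from N5 to O6. C2-N5 rises to a double bond, and C3-O6 drops to a single bond. At the saddle point the reacting atoms form a ring of six atoms. One product is the imine `[H]/[N:5]=[CH:2]/C`, whose C2 now bears a methyl group and a hydrogen and whose N5 bears one hydrogen. The other is `C[CH2:1][C:3](N)(O)[OH:6]`, in which C3 bears the ethyl group, the amino group and two hydroxy groups, O6 being one of them. Both barriers are electronic energies in the gas phase, counted from the separated molecules, on geometries from B3LYP-D3(BJ)/def2-SVP. At M06-2X/def2-TZVP this step's barrier is 88.5 kcal/mol, at ωB97M-V/def2-TZVP 89.8 kcal/mol: a move by +1.3 kcal/mol. Its class, 98 steps computed alike, has a median of +1.6 kcal/mol for that change, with eight of ten from +0.6 kcal/mol to +2.7 kcal/mol: this step lies inside that span. For a next step computed alike expect the barrier at ωB97M-V/def2-TZVP within 1.1 kcal/mol of its barrier at M06-2X/def2-TZVP plus the class's median: in the class itself that held for eight of ten or more of the steps. Two distances for this step: 1.3 kcal/mol between its barriers at M06-2X/def2-TZVP and at ωB97M-V/def2-TZVP as they stand, 0.3 kcal/mol once the median is added (90.1 kcal/mol): the latter is within the allowance. This step is itself among the 98 steps counted.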